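Which bonds change when the two molecules below combine, and how high is the barrier of that step?

The diazo compound `COC(=O)[C:4](C#N)=[N+:8]=[N-:2]` carries two groups on its carbon C4, a methyl ester group and a cyano group, and C4 bears no hydrogen. C4 is bonded to N8, which bears the formal positive charge, and N8 is bonded to the terminal N2, which bears the formal negative charge. This gives a chain of three atoms, with C4 and N2 at its ends. The alkene `N#C[CH:3]=[CH2:5]` has two different ends: C3 carries one hydrogen and a cyano group, and C5 is a methylene end. A cyano group therefore sits directly on one reacting atom in each molecule.

The reaction as drawn is `COC(=O)[C:4](C#N)=[N+:8]=[N-:2].N#C[CH:3]=[CH2:5]>>COC(=O)[C@:4]1(C#N)[N:8]=[N:2][C@@H:3](C#N)[CH2:5]1`.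

Reading the two sides against each other, each end of the three-atom chain takes up one alkene carbon. C4 bonds to the methylene end C5, and N2 bonds to the cyano-bearing C3. Two new bonds thus arise in the same step: C4-C5 forms and N2-C3 forms. The alkene bond C5-C3 drops to a single bond, and C4-N8 drops to a single bond. N8-N2 is drawn as a double bond on both sides.

The product `COC(=O)[C@@:4]1(C#N)[CH2:5][C@H:3](C#N)[N:2]=[N:8]1` is a ring of five atoms, closed through C4, N8, N2, C3 and C5, and it bears no formal charges. C4 keeps its ester and cyano groups, C3 keeps its hydrogen and cyano group, and the methylene C5 stands between these two carbons. C4 and C3 are both drawn as stereocentres. At the saddle point the reacting atoms form a ring of five atoms, and the ester carbonyl group is s-cis to the C4-N8 bond.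

Each number in a solvent rests on single points at the gas-phase geometries, in electronic energy at B3LYP-D3(BJ)/def2-SVP, and is set against the gas phase; the barrier is counted from the complex of the two partners; up to 0.5 kcal/mol counts as about the same. The calculation finds a barrier of 23.6 kcal/mol in the gas phase. For acetonitrile, the conductor-like model lowers the barrier by 1.8 kcal/mol; SMD lowers it by 2.2 kcal/mol. For toluene, the conductor-like model lowers the barrier by 0.9 kcal/mol; SMD lowers it by 0.9 kcal/mol. Of the two solvents in the conductor-like model, acetonitrile gives the lower barrier, by 0.9 kcal/mol. The charges are IAO charges. The labelled atoms are C4, N8 and N2 of the diazo unit and C3 and C5 of the alkene; at them C4-C5 and N2-C3 form, C4-N8 and C5-C3 each drop to a single bond, and N8-N2 is drawn double on both sides. Signs aside, the labelled atoms bear 0.24 e less charge at the transition state than at the reactant end of the path. Of every 100 steps computed alike whose labelled atoms bear over 0.10 e less charge, signs aside, at the transition state, acetonitrile in the conductor-like model lowers the barrier in 31, leaves it about the same in 36 and raises it in 33: this step is one of the 31 with the lower barrier; in SMD acetonitrile lowers this step's barrier.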